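The bonds to be made and broken in `CCO[C:8]#[CH:3].C[S:6][OH:1]>>CCO[C:8](=[CH2:3])[S@@:6](C)=[O:1]` are C3-H1 and C8-S6, which form, and O1-H1, which breaks. The step drawn here, read from left to right, is a syn addition of a sulfenic acid to an alkyne over five centres, giving the vinyl sulfoxide. The alkyne `[CH:3]#[C:8]OCC` is ethoxyacetylene: its two triply bonded carbons are C8, which carries the ethoxy group through oxygen, and C3, the terminal carbon, which carries one hydrogen. The sulfenic acid `C[S:6][OH:1]` is methanesulfenic acid, in which S6 carries a methyl group and is singly bonded to O1, and O1 carries H1. The C3-C8 bond drops to a double bond as drawn. In the product `[CH2:3]=[C:8](OCC)[S@@:6](C)=[O:1]`, C3 is a terminal methylene carbon, C8 bears the ethoxy group and sulfur, and S6, a stereocentre as drawn, bears the methyl group and a double bond to O1. Both barriers are electronic energies in the gas phase, counted from the separated molecules, on geometries from B3LYP-D3(BJ)/def2-SVP. From B3LYP-D3(BJ)/def2-SVP to B3LYP-D3(BJ)/def2-TZVP this step's barrier goes from 3.7 kcal/mol to 5.2 kcal/mol: by +1.5 kcal/mol. In its class 338 steps are computed alike, median move +1.7 kcal/mol; eight of ten moves range from +1.2 kcal/mol to +2.8 kcal/mol: this step lies inside that span. On a next step computed alike the B3LYP-D3(BJ)/def2-SVP barrier and the class's median together estimate the barrier that B3LYP-D3(BJ)/def2-TZVP would give, allowance 1.1 kcal/mol: among the steps counted the allowance covered eight of ten or more. If nothing is added, this step's barrier at B3LYP-D3(BJ)/def2-SVP is 1.5 kcal/mol off the one at B3LYP-D3(BJ)/def2-TZVP; the class's median added gives a sum of 5.4 kcal/mol, 0.2 kcal/mol away: within the allowance. This step is one of the 338 steps counted.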